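In `[CH:8]#[N+:6][NH-:1].C[C:4](c1cccs1)=[O:7]>>C[C@@:4]1(c2cccs2)[NH:1][N:6]=[CH:8][O:7]1`, C8-O7 and N1-C4 have to be made, while the triple bond C8-N6 and the double bond O7-C4 each have to give up one of their links.

As drawn, from left to right, this step is a 1,3-dipolar cycloaddition of a nitrile imine to a carbonyl group.

The nitrile imine, `[CH:8]#[N+:6][NH-:1]`, is a chain of three heavy atoms. C8 stands at one end and carries one hydrogen, N6 stands in the middle with the formal positive charge, and N1 stands at the other end with the formal negative charge and one hydrogen. The carbonyl partner, `C[C:4](=[O:7])c1cccs1`, is a ketone with O7 as its oxygen. Its carbonyl carbon, C4, bears a methyl group and a thiophene ring, joined through the ring carbon next to sulfur. The product, `C[C@@:4]1(c2cccs2)[NH:1][N:6]=[CH:8][O:7]1`, is a neutral molecule with a new ring of five atoms, one oxygen, two nitrogens and two carbons. C4 is a stereocentre in that ring, drawn as one configuration, and it holds the methyl group, the thiophene ring, N1 and O7.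

Barriers are told in electronic energy, at B3LYP-D3(BJ)/def2-SVP; every barrier is taken from the separated molecules; the geometries are those optimised in the gas phase, and a solvent model enters by single-point energies on them. This step's barrier is 7.2 kcal/mol in the gas phase and 11.4 kcal/mol in a conductor-like polarizable continuum model of acetonitrile; that makes a shift of +4.2 kcal/mol. Among the steps counted for the class, 54 in all, a median shift of +2.9 kcal/mol is found, and a span of +1.8 kcal/mol to +4.0 kcal/mol for eight of ten; this step is one of the counted; it lies above that span. With a further step of the class in view, to get the barrier in the conductor-like model of acetonitrile, add 2.9 kcal/mol to the one in the gas phase; the margin on that is 1.1 kcal/mol, the span's greatest distance from the median; the margin takes up the spread of the shift: how near a continuum model comes to a real solvent is another matter. On the present step 7.2 kcal/mol plus 2.9 kcal/mol comes out at 10.1 kcal/mol; the barrier computed in the conductor-like model of acetonitrile is 11.4 kcal/mol, and that leaves 1.3 kcal/mol, outside the margin; with nothing added the gap would be 4.2 kcal/mol.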